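In `CC[C:1]#[N+:4][S-:3].CS[CH:2]=[CH2:5]>>CC[C:1]1=[N:4][S:3][C@H:2](SC)[CH2:5]1`, two bonds have to be made, C1-C5 and S3-C2, and no bond has to be broken outright. Two others change their order: C1-N4 is drawn as a triple bond in the starting molecule and ends as a double bond, and C5-C2 drops to a single bond. One partner, `CC[C:1]#[N+:4][S-:3]`, is a nitrile sulfide: an ethyl group on C1, then a triple bond from C1 to N4, then S3 at the end of the chain. As drawn it bears a positive charge on N4 and a negative charge on S3, although the molecule as a whole is neutral. The other partner, `[CH2:5]=[CH:2]SC`, is an alkene with a methylthio group on C2 and an unsubstituted methylene end at C5. Each partner thus offers two reacting ends: C1 and S3 on one side, C2 and C5 on the other. These ends pair crosswise as drawn: C1 takes C5, and S3 takes C2. Counting round the new ring in `CC[C:1]1=[N:4][S:3][C@H:2](SC)[CH2:5]1` gives C1, N4, S3, C2 and C5, so the product is a five-membered ring, with the ethyl group still on C1. The formal charges are gone in the product: N4 is a neutral nitrogen, double-bonded to C1 and single-bonded to S3, and S3 is a neutral ring sulfur bonded to N4 and C2. C2 now carries two sulfur atoms, S3 in the ring and the methylthio sulfur outside it, and it has become a stereocentre, drawn with one configuration. C5 keeps both its hydrogens and C2 its one hydrogen, so no hydrogen moves. The drawn change is therefore a reorganisation of bonds among five atoms, with one saddle point between the complex of the partners and the ring. The question left is how high that saddle point stands.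

Energies are electronic, at B3LYP-D3(BJ)/def2-SVP; the barrier is counted from the complex of the two partners; each number in a solvent rests on single points at the gas-phase geometries and is set against the gas phase; 0.5 kcal/mol or less counts as about the same. The calculation finds a barrier of 11.1 kcal/mol in the gas phase for this step. The conductor-like model lowers the barrier by 0.1 kcal/mol in acetonitrile and lowers it by 0.1 kcal/mol in toluene: both count as about the same as in the gas phase. SMD lowers the barrier by 0.2 kcal/mol in acetonitrile and leaves it unchanged to the tenth of a kcal/mol in toluene: both count as about the same as in the gas phase. Which of the two continuum models is used, the conductor-like one or SMD, moves the barrier by no more than 0.5 kcal/mol for either solvent. By charge is meant the IAO charge. C1, N4 and S3 are the carbon, nitrogen and sulfur of the three-atom chain, C2 is the alkene carbon that bears the methylthio group and C5 is its methylene end; C1-C5 and S3-C2 form, C1-N4 drops to a double bond and C5-C2 drops to a single bond. At the transition state the labelled atoms bear about as much charge, signs aside, as at the reactant end of the path. In every 100 steps computed alike whose labelled atoms bear about as much charge, signs aside, at the transition state, acetonitrile in the conductor-like model lowers the barrier in 47, raises it in 18 and leaves it about the same in 35: this step belongs to the 35 with about the same barrier; in SMD acetonitrile leaves this step's barrier about the same.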